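In `CC[C:1]#[C:9][CH2:8][B:7](OC)OC.[CH2:3]=[O:4]>>CC[C:1](=[C:9]=[CH2:8])[CH2:3][O:4][B:7](OC)OC`, an ethyl group sits on C1, one end of the triple bond; the other end, C9, is joined to the methylene carbon C8, which carries the boron atom B7 with its two methoxy groups, and the carbonyl carbon C3 bears two hydrogens. As drawn, from left to right, this step is a propargylboration of an aldehyde, in which the far end of the triple bond takes the carbonyl carbon over a ring of six.

The left side holds two molecules: `CC[C:1]#[C:9][CH2:8][B:7](OC)OC`, a boronic ester with the triple bond in its carbon chain, and `[CH2:3]=[O:4]`, formaldehyde. The right side holds one molecule, `[CH2:8]=[C:9]=[C:1](CC)[CH2:3][O:4][B:7](OC)OC`, an allene whose chain of three carbons runs C1, C9, C8 and which is at the same time a borate ester, its boron bound to three oxygen atoms. Two bonds are new on the product side: C1-C3 joins the former carbonyl carbon to the alkyne end, and B7-O4 joins boron to the former carbonyl oxygen. C8-B7 is gone, as B7 passes from C8 to O4. C9-C8 rises to a double bond, and O4-C3 drops to a single bond. C1-C9 is drawn triple on the left and double on the right. C8 stands as the allene's terminal methylene, and O4 now links C3 to B7.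

All energies are electronic energies in the gas phase; by reaction energy is meant the difference between the separate, relaxed molecules of the two sides; one set of geometries, optimised at B3LYP-D3(BJ)/def2-SVP, serves both levels. From B3LYP-D3(BJ)/def2-SVP to B3LYP-D3(BJ)/def2-TZVP this step's reaction energy goes from -51.2 kcal/mol to -46.2 kcal/mol; that is a shift of +5.0 kcal/mol. In this class, with 34 steps counted, the shift has a median of +5.3 kcal/mol, eight of ten from +4.8 kcal/mol to +6.3 kcal/mol; this step is among those counted and lies inside that span. For a further step in this class, the class's rule gives its reaction energy at B3LYP-D3(BJ)/def2-TZVP as the one at B3LYP-D3(BJ)/def2-SVP plus 5.3 kcal/mol, give or take 1.0 kcal/mol, that span's farthest reach from its median; it is the shift's spread that the margin measures: how near either level comes to the true value is another matter. On this step: -51.2 kcal/mol plus 5.3 kcal/mol gives -45.9 kcal/mol; the value computed at B3LYP-D3(BJ)/def2-TZVP is -46.2 kcal/mol; the difference, 0.3 kcal/mol, is inside the margin.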